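In `CCO[C:7]1=[CH:6]CCC1.C[C:4](=[O:3])[O:9][OH:5]>>CCO[C@:7]12CCC[C@H:6]1[O:5]2.C[C:4]([OH:3])=[O:9]`, C7-O5, C6-O5 and H5-O3 form, while O5-H5 and O5-O9 break. As drawn, from left to right, this step is an epoxidation of an alkene by a peracid (the Prilezhaev reaction). C7 carries the ethoxy group, C6 is its neighbour in the five-membered ring, and O5 ends up bonded to both of them in a three-membered ring. C7-C6 drops to a single bond. In the peracid, H5 passes from O5 to O3, C4-O3 drops to a single bond and O9-C4 rises to a double bond.

A sceptic wants to know what this one saddle point costs, and the word barrier hides choices. Which kind of energy is being quoted? From which zero is it counted? How far does the number move when either choice changes?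

A number means nothing until the convention is fixed: what follows is electronic energy at ωB97M-V/def2-TZVP on geometries from B3LYP-D3(BJ)/def2-SVP in the gas phase, with each barrier counted from the separated molecules, wherever nothing else is named. The saddle point of this step has a barrier that comes to 17.2 kcal/mol above the separated molecules, in electronic energy at ωB97M-V/def2-TZVP//B3LYP-D3(BJ)/def2-SVP in the gas phase.

That is the bare electronic figure, and the next question is what stands beside it. Zero-point energy is the vibrational energy that a molecule keeps even at absolute zero. What does it do to the count? The barrier, counted from the separated molecules, moves by 0.2 kcal/mol when electronic energy with zero-point energy takes the place of electronic energy at B3LYP-D3(BJ)/def2-SVP in the gas phase: the two values count as about the same. And enthalpy? The barrier, counted from the separated molecules, moves by 0.1 kcal/mol when enthalpy takes the place of electronic energy at B3LYP-D3(BJ)/def2-SVP in the gas phase: the two values count as about the same.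

Free energy comes next, and here the calculation has a barrier that comes to 29.4 kcal/mol above the separated molecules, in free energy (harmonic, 1 atm) at ωB97M-V/def2-TZVP//B3LYP-D3(BJ)/def2-SVP in the gas phase. What of the low modes? Treated after Grimme, they give a barrier that comes to 30.4 kcal/mol above the separated molecules, in free energy (low modes after Grimme, 1 atm) at ωB97M-V/def2-TZVP//B3LYP-D3(BJ)/def2-SVP in the gas phase. The standard state is still open. The other standard state gives a barrier that comes to 27.5 kcal/mol above the separated molecules, in free energy (harmonic, 1 M) at ωB97M-V/def2-TZVP//B3LYP-D3(BJ)/def2-SVP in the gas phase. With the low modes after Grimme it gives a barrier that comes to 28.5 kcal/mol above the separated molecules, in free energy (low modes after Grimme, 1 M) at ωB97M-V/def2-TZVP//B3LYP-D3(BJ)/def2-SVP in the gas phase.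

All of these count from the separated molecules. The reactant end of the path is a minimum of its own. Counted from there, the saddle point has a barrier that comes to 19.2 kcal/mol above the complex of the two partners, in electronic energy at ωB97M-V/def2-TZVP//B3LYP-D3(BJ)/def2-SVP in the gas phase. The free energy counted from the same complex comes out as a barrier that comes to 20.4 kcal/mol above the complex of the two partners, in free energy (harmonic, 1 atm) at ωB97M-V/def2-TZVP//B3LYP-D3(BJ)/def2-SVP in the gas phase. How far apart do the two zeros lie? Counted from the complex of the two partners the barrier in electronic energy at B3LYP-D3(BJ)/def2-SVP in the gas phase is 5.6 kcal/mol higher than counted from the separated molecules. The depth of the complex is no sharp number here: in a double-zeta basis close partners borrow each other's basis functions, and that lowers both the complex and the transition state by a few kcal/mol against the separated molecules.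

One question remains: where does the step lead? The step shows a reaction energy of -59.4 kcal/mol between the minima at the two ends of the path, in electronic energy at ωB97M-V/def2-TZVP//B3LYP-D3(BJ)/def2-SVP in the gas phase. The calculation also gives a reaction energy of -57.4 kcal/mol between the minima at the two ends of the path, in electronic energy at B3LYP-D3(BJ)/def2-SVP in the gas phase.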